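Two bonds have to be made in `[CH:5]#[N+:2][CH2-:7].C1C[CH:3]=[CH:8]O1>>C1C[C@@H:3]2[CH2:7][N:2]=[CH:5][C@@H:8]2O1`: C5-C8 and C7-C3. No link between atoms is cut outright, C5-N2 drops from a triple to a double bond, and C8-C3 drops to a single bond. As drawn, from left to right, this step is a 1,3-dipolar cycloaddition of a nitrile ylide to an alkene. C5, the carbon with one hydrogen in `[CH:5]#[N+:2][CH2-:7]`, attaches to C8, the ring carbon that bears the oxygen in `[CH:3]1=[CH:8]OCC1`. C7, the methylene end, attaches to C3. The formal plus on N2 and the formal minus on C7 are gone in the product, which carries no charge. That product, `C1=NC[C@H]2CCO[C@@H]12`, consists of two five-membered rings sharing one edge, one with nitrogen and one with oxygen.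

The drawings settle which atoms join; they leave the energies open. How high is the saddle point between the two ends of this step? Is that height one number, or does it shift with the level of theory while the geometries stay fixed? And what energy separates the two ends of the path?

For everything that follows, unless something else is named, an energy here is an electronic energy at ωB97M-V/def2-TZVP on geometries from B3LYP-D3(BJ)/def2-SVP in the gas phase and a barrier is counted from the separated molecules. The calculation finds a barrier of 9.8 kcal/mol above the separated molecules, in electronic energy at ωB97M-V/def2-TZVP//B3LYP-D3(BJ)/def2-SVP in the gas phase for this step. That same saddle point carries further numbers when the energy alone is recomputed on the same structures. One set of structures, the saddle point and the minima on both sides as optimised at B3LYP-D3(BJ)/def2-SVP, gives a barrier in electronic energy above the separated molecules in the gas phase of 6.8 kcal/mol at B3LYP-D3(BJ)/def2-SVP, 8.7 kcal/mol at B3LYP-D3(BJ)/def2-TZVP, 7.3 kcal/mol at PBE0-D3(BJ)/def2-TZVP and 9.8 kcal/mol at ωB97M-V/def2-TZVP. Each of these values can also be counted against the level on which the geometries were optimised. With B3LYP-D3(BJ)/def2-SVP as the reference, B3LYP-D3(BJ)/def2-TZVP//B3LYP-D3(BJ)/def2-SVP gives a barrier, counted from the separated molecules, that is 1.9 kcal/mol higher, in electronic energy in the gas phase. Likewise, with B3LYP-D3(BJ)/def2-SVP as the reference, PBE0-D3(BJ)/def2-TZVP//B3LYP-D3(BJ)/def2-SVP moves the barrier, counted from the separated molecules, by no more than 0.5 kcal/mol, in electronic energy in the gas phase: the two values count as about the same.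

The remaining question is where the step leads. The step ends with a reaction energy that comes to -63.6 kcal/mol between the minima at the two ends of the path, in electronic energy at B3LYP-D3(BJ)/def2-SVP in the gas phase. The step has a reaction energy that comes to -72.2 kcal/mol between the minima at the two ends of the path, in electronic energy at ωB97M-V/def2-TZVP//B3LYP-D3(BJ)/def2-SVP in the gas phase.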